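`c1coc([C:5]#[CH:2])n1.C[S:1][OH:9]`

Reading the drawing: on the alkyne side an oxazole ring sits on C5, joined through the ring carbon between its oxygen and nitrogen, and C2, the terminal alkyne carbon, carries one hydrogen. On the other side a methyl group sits on S1, and O9 carries H9.

The step as drawn: `c1coc([C:5]#[CH:2])n1.C[S:1][OH:9]>>C[S@:1]([C:5](c1ncco1)=[CH2:2])=[O:9]`

As drawn, from left to right, this step is a syn addition of a sulfenic acid to an alkyne over five centres, giving the vinyl sulfoxide.

Left of the arrow stand two molecules, an ethynyl oxazole and methanesulfenic acid. Right of the arrow stands one, a sulfoxide with a vinyl group on sulfur. Two bonds form. C5-S1 joins the acid's sulfur to the alkyne carbon that bears the ring. C2-H9 puts the acid's hydrogen on the terminal carbon. One bond breaks: O9-H9, the oxygen-hydrogen bond of the acid. C2-C5 is drawn triple in the alkyne and double in the product. The sulfur-oxygen bond is drawn single in the acid and double in the sulfoxide. C2 is now a methylene end with two hydrogens, the former H9 and the one it carried as an alkyne carbon. O9 has S1 as its sole neighbour. S1 is drawn with a defined configuration in the product, and neither reactant has a stereocentre. No atom on either side carries a formal charge.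

Throughout this class two molecules become one; both reaction energies are taken between the separate, relaxed molecules of the two sides, the reactant side's energy being taken off the product side's; the level is B3LYP-D3(BJ)/def2-SVP in the gas phase, for geometries and harmonic frequencies too. This step has an electronic reaction energy of -32.2 kcal/mol; with zero-point energy it stands at -29.4 kcal/mol: a correction of +2.8 kcal/mol. Every vibration keeps some energy even at absolute zero, its zero-point energy; one molecule made from two has more vibrations than the two had together. Taking every class together, over 22,029 computed steps in which two molecules become one, none larger than 28 non-hydrogen atoms, around a median of +4.5 kcal/mol, four in five of the corrections lie from +3.4 kcal/mol to +5.6 kcal/mol; for a similar step of a class not counted here: add 4.5 kcal/mol to its electronic reaction energy; margin 1.1 kcal/mol. That margin comes from the classes counted, most of them cycloadditions, and holds less often outside them. The 289 steps counted for this class have their median correction at +2.9 kcal/mol, and four in five of the corrections lie between +2.7 kcal/mol and +3.1 kcal/mol; the step told here stands inside that range. Knowing the class sharpens the estimate: add 2.9 kcal/mol to the electronic reaction energy of a further step to reach the one with zero-point energy, margin 0.2 kcal/mol, that range's farthest reach from its median; such a margin covers the correction alone and says nothing of how accurate either reaction energy is. This step by the coarser rule: -27.7 kcal/mol, against -29.4 kcal/mol from the calculation, a gap of 1.7 kcal/mol, outside that rule's margin of 1.1 kcal/mol. With the class's median instead, -32.2 kcal/mol plus 2.9 kcal/mol makes -29.3 kcal/mol, 0.1 kcal/mol away from the computed -29.4 kcal/mol, inside the class's margin of 0.2 kcal/mol; here the class's rule comes nearer.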